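Two reactions to keep side by side, the phenyl member `C[N+:6](=[CH2:4])[N-:9]C(=O)c1ccccc1.FC(F)[C:2]#[CH:8]>>C[N:6]1[CH2:4][C:2](C(F)F)=[CH:8][N:9]1C(=O)c1ccccc1` and the trifluoromethyl member `C[N+:6](=[CH2:4])[N-:9]C(=O)C(F)(F)F.FC(F)[C:2]#[CH:8]>>C[N:6]1[CH2:4][C:2](C(F)F)=[CH:8][N:9]1C(=O)C(F)(F)F`.

Taken from left to right as drawn, each of the two reactions is a 1,3-dipolar cycloaddition of an azomethine imine to an alkyne.

The single change between the two members sits on the carbonyl carbon bonded to N9: a phenyl ring in the phenyl member, a trifluoromethyl group in the trifluoromethyl member. On the left of each reaction stand two molecules. One is the azomethine imine, with a methylene carbon C4 double-bonded to N6, a methyl group on N6, and N9 bonded to N6 and to the carbonyl carbon; N6 has a formal positive charge and N9 a formal negative one. The other is a terminal alkyne, C2 triple-bonded to C8, with a difluoromethyl group on C2 and a hydrogen on C8. On the right of each stands one neutral molecule with a five-membered ring. The ring atoms in order are N6, C4, C2, C8 and N9, with N9 closing back onto N6. Two bonds form, C4-C2 and N9-C8. No pair of atoms bonded on the left comes apart, so nothing breaks outright. C4-N6 drops to a single bond, and C2-C8, triple on the left, is drawn double on the right. The changed group sits on none of the atoms whose bonds change, and next to none of them. On both sides it is attached to the carbonyl carbon, and that carbon is attached to N9, so the group stands two bonds from N9.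

A reaction energy is, for both members, the difference between the separate, relaxed molecules of the two sides, left-hand side subtracted from right-hand side; what is compared throughout is the electronic reaction energy in the gas phase; reaction energies are ranked with their signs, the more negative being the lower, and not ranked at 1.0 kcal/mol or less apart; the four numbers rest on the structures optimised at B3LYP-D3(BJ)/def2-SVP.

At B3LYP-D3(BJ)/def2-SVP the reaction energy of the phenyl member is -67.2 kcal/mol and that of the trifluoromethyl member -66.1 kcal/mol; the two differ by 1.1 kcal/mol, with the phenyl member the lower.

The reaction energies at B3LYP-D3(BJ)/def2-TZVP are -59.0 kcal/mol (the phenyl member) and -57.4 kcal/mol (the trifluoromethyl member); the two differ by 1.6 kcal/mol, with the phenyl member the lower.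

The difference, the trifluoromethyl member's reaction energy less the phenyl member's, is itself a reaction energy: that of a formal exchange, the trifluoromethyl member's reaction run forwards and the phenyl member's run backwards.

The step from B3LYP-D3(BJ)/def2-SVP to B3LYP-D3(BJ)/def2-TZVP changes the reaction energy of the phenyl member by +8.2 kcal/mol and that of the trifluoromethyl member by +8.7 kcal/mol: the difference goes from +1.1 kcal/mol to +1.6 kcal/mol, a change of 0.5 kcal/mol.

For 263 counted pairs from 257 reactions of the class, by size, reaction energies shift by 9.1 kcal/mol in the median and differences change by 0.4 kcal/mol; eight in ten differences change by no more than 0.8 kcal/mol; a lower member can be named at B3LYP-D3(BJ)/def2-SVP in 197 pairs: at B3LYP-D3(BJ)/def2-TZVP the same member is lower in 189, the other in none, and the call is too close in 8; this pair was itself counted for the class.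

For one more pair from the class, no correction is applied: the difference at B3LYP-D3(BJ)/def2-SVP is taken over at B3LYP-D3(BJ)/def2-TZVP, and eight times out of ten that misses by 0.8 kcal/mol or less; the lower member stays the lower in 189 of 197 pairs that can be ranked; for a single reaction energy the median shift is 9.1 kcal/mol: at least twice a difference's 0.4 kcal/mol; agreement between the two settings is counted; the accuracy of either level is a separate matter.

In this pair the difference changes by 0.5 kcal/mol, within the rule's 0.8 kcal/mol; at B3LYP-D3(BJ)/def2-SVP as at B3LYP-D3(BJ)/def2-TZVP, the lower reaction energy belongs to the phenyl member.

How often such an estimate holds was counted on some computed cases of the class; for further cases it may hold less often.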